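Let us put the step on the board and read it as drawn: `O=[N+]([O-])c1cccc([C:7]#[N+:8][N-:1][C:9](C(F)(F)F)=[CH2:5])c1>>O=[N+]([O-])c1cccc([C:7]2=[N:8][N:1]=[C:9](C(F)(F)F)[CH2:5]2)c1`. On the left, C7 carries a phenyl ring with a nitro group in the meta position, and C7 is joined by a triple bond to N8. N8 bears a formal plus charge, and N1, its neighbour, bears a formal minus charge. N1 is bonded to C9, C9 carries the trifluoromethyl group, and C9 is joined by a double bond to C5, a methylene end with two hydrogens on it. So the chain runs C7, N8, N1, C9, C5, with the aryl group on one terminus, the methylene carbon as the other terminus, and the trifluoromethyl group on the atom next to that methylene carbon.

As drawn, from left to right, this step is a 1,5-electrocyclisation of an N-vinyl nitrile imine.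

The structure on the right holds a five-membered ring. That ring runs from C7 through N8, N1, C9 and C5 and back to C7, so the two termini of the chain are now joined. One bond is drawn as new: C7-C5 forms. Around it the drawing changes too: C9-C5 drops to a single bond, N1-C9 rises to a double bond, and C7-N8 is drawn triple on the left and double on the right. The formal charges on N8 and N1 are absent from the drawing on the right.

To follow this along the path we fix our terms: energies are given in electronic energy at B3LYP-D3(BJ)/def2-SVP in the gas phase and a barrier is counted from the minimum at the reactant end of the path, unless something else is named. Likewise, the charges are IAO charges and the bond orders are of Wiberg's kind, in the IAO basis.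

We watch the gap between C7 and C5. Once 26% of the stretch of the path in which the bonds change lies behind, the electronic energy at B3LYP-D3(BJ)/def2-SVP in the gas phase has come to 19.0 kcal/mol above the minimum at the reactant end of the path; C7-C5 measures 2.46 Å (bond order 0.26).

How high is the top of the climb? The calculation arrives at a 19.4 kcal/mol barrier in electronic energy above the minimum at the reactant end of the path at B3LYP-D3(BJ)/def2-SVP in the gas phase. Right beside it stands a 15.4 kcal/mol barrier in electronic energy above the minimum at the reactant end of the path at ωB97M-V/def2-TZVP//B3LYP-D3(BJ)/def2-SVP in the gas phase.

Where does the transition state lie? The transition state comes at 33% of the stretch of the path in which the bonds change.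

And how far has the bond change come there? Judged by how far the bond change has come at the transition state, 28% (under 40% early, over 60% late), the transition state is early; the per cent of the stretch says where it lies on the way, which is another measure. The path has a single stage.

We return to C7-C5 on the far side of the saddle point. Once 96% of the stretch of the path in which the bonds change lies behind, the electronic energy at B3LYP-D3(BJ)/def2-SVP in the gas phase has come to 18.3 kcal/mol below the minimum at the reactant end of the path; C7-C5 measures 1.69 Å (bond order 0.95).

The point at 96% of that stretch is not the path's end: its energy stands 19.6 kcal/mol above the minimum at the product end of the path. The step has a reaction energy that comes to -37.9 kcal/mol in electronic energy between the minima at the two ends of the path at B3LYP-D3(BJ)/def2-SVP in the gas phase. With the geometries unchanged, a better level, ωB97M-V/def2-TZVP, gives this step a reaction energy of -49.4 kcal/mol.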